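I start at the reactant end, with two separate molecules and every bond as drawn. The step in front of me is `Fc1ccc([N:1]=[N+:3]=[N-:4])cc1.c1cncc(C[C:2]#[CH:8])c1>>Fc1ccc(-[n:1]2[n:3][n:4][cH:8][c:2]2Cc2cccnc2)cc1`. The step drawn here, read from left to right, is a 1,3-dipolar cycloaddition of an azide to an alkyne.

I take the left molecule. It carries a chain of three nitrogens: N1, N3 and N4. N1 is bonded to a benzene ring, and that ring carries a fluorine opposite N1. N3 stands in the middle of the chain, with a formal plus charge. N4 is the open end, with a formal minus charge.

I take the right molecule. Its alkyne has two carbons, C2 and C8. C8 is the end of the chain and bears the hydrogen. C2 is bonded to a methylene group, and that group links to a pyridine ring.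

Now the right side of the arrow. The product holds a new five-membered ring. Its ring atoms run N1, N3, N4, C8, C2. The fluorinated ring stays on N1. The methylene group stays on C2. The hydrogen stays on C8. Two bonds form: N1-C2 and N4-C8. Each joins an end of the nitrogen chain to one alkyne carbon. C2, with its methylene group, goes to N1, with its aryl ring. C8, with its hydrogen, goes to N4. N3 makes neither new bond. That is my map of the atoms, and I commit to it.

I fix my terms now. What follows is electronic energy at B3LYP-D3(BJ)/def2-SVP in the gas phase, with each barrier counted from the complex of the two partners, wherever nothing else is named. By bond order is meant the Wiberg bond order in the IAO basis, by charge the IAO charge.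

I watch N1-C2 and N4-C8 from here on. The point at 1% of the stretch of the path in which the bonds change has an electronic energy at B3LYP-D3(BJ)/def2-SVP in the gas phase of 14.0 kcal/mol above the complex of the two partners, with 2.51 Å for N1-C2 (bond order 0.06), 2.47 Å for N4-C8 (0.07).

Where does the transition state lie? The transition state is reached at 30% of the stretch of the path in which the bonds change. How high is it? The calculation gives a barrier of 21.7 kcal/mol at B3LYP-D3(BJ)/def2-SVP in the gas phase, in electronic energy, above the complex of the two partners. Beside it stands a barrier of 25.9 kcal/mol at ωB97M-V/def2-TZVP//B3LYP-D3(BJ)/def2-SVP in the gas phase, in electronic energy, above the complex of the two partners.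

Is this transition state early or late? Early or late is judged here by the bond orders: on average the two forming bonds have come 23% of their way at the transition state (early under 40%, late over 60%), which makes it early; the place on the way, in per cent of the stretch, is a second measure. Along the path the bonds change in one stage.

I go on along the path and look at N1-C2 and N4-C8 again. The point at 76% of the stretch of the path in which the bonds change has an electronic energy at B3LYP-D3(BJ)/def2-SVP in the gas phase of 19.0 kcal/mol below the complex of the two partners, with 1.76 Å for N1-C2 (bond order 0.86), 1.55 Å for N4-C8 (1.05). The point at 76% of that stretch is not the path's end: its energy stands 42.8 kcal/mol above the minimum at the product end of the path. For the whole step I write down a -61.8 kcal/mol reaction energy at B3LYP-D3(BJ)/def2-SVP in the gas phase, in electronic energy, between the minima at the two ends of the path.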